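`O=[C:3]([N:5]=[N+:1]=[N-:4])[C:2]1(c2cccc(Cl)c2)CCC1>>[N:4]#[N:1].O=[C:3]=[N:5][C:2]1(c2cccc(Cl)c2)CCC1`

`O=[C:3]([N:5]=[N+:1]=[N-:4])[C:2]1(C2OCCO2)CCC1>>[N:4]#[N:1].O=[C:3]=[N:5][C:2]1(C2OCCO2)CCC1`

One class holds both reactions shown: taken from left to right as drawn, either one is a Curtius rearrangement.

The left-hand skeleton is common to both: in the 3-chlorophenyl member and the 1,3-dioxolan-2-yl member alike, the left-hand side is a single molecule, an acyl azide. Its carbonyl carbon C3 bears an oxygen and two further neighbours: N5, the start of the azide chain N5, N1, N4, and C2, one of the four atoms of a carbon ring. The right-hand side of each reaction has two molecules. One is dinitrogen, made of N4 and N1. The other is an isocyanate, in which N5 stands between C3 and C2. The new bond is C2-N5. The bonds that are gone are C2-C3 and N5-N1. C3-N5, drawn single on the left, rises to a double bond, and N1-N4, drawn double on the left, rises to a triple bond. The one group that is changed sits on C2, an atom whose bonds change: the 3-chlorophenyl member has a benzene ring there, with its chlorine two ring carbons round from the point of attachment, and the 1,3-dioxolan-2-yl member has a five-membered ring, whose two oxygens flank the carbon bonded to C2. On the left-hand side C2 holds this group and C3. On the right-hand side C2 holds this group and N5, in the isocyanate, and the dinitrogen contains no part of it.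

Lower means more negative or less positive, and a lower member is named only where the two differ by more than 1.0 kcal/mol; only the level changes; the reaction energies stay electronic and in the gas phase; the four numbers rest on the structures optimised at B3LYP-D3(BJ)/def2-SVP; a reaction energy is, for both members, the difference between the separate, relaxed molecules of the two sides, left-hand side subtracted from right-hand side.

At B3LYP-D3(BJ)/def2-SVP the reaction energy of the 3-chlorophenyl member is -43.4 kcal/mol and that of the 1,3-dioxolan-2-yl member -48.7 kcal/mol, so that the 1,3-dioxolan-2-yl member lies 5.3 kcal/mol lower.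

At B3LYP-D3(BJ)/def2-TZVP, -48.5 kcal/mol is computed as the reaction energy of the 3-chlorophenyl member, -53.6 kcal/mol as that of the 1,3-dioxolan-2-yl member; the 1,3-dioxolan-2-yl member's reaction energy is the lower of the two, by 5.1 kcal/mol.

Subtracting the 3-chlorophenyl member's reaction energy from the 1,3-dioxolan-2-yl member's gives the energy of a formal exchange: the 1,3-dioxolan-2-yl member's reaction forwards, the 3-chlorophenyl member's backwards.

The step from B3LYP-D3(BJ)/def2-SVP to B3LYP-D3(BJ)/def2-TZVP changes the reaction energy of the 3-chlorophenyl member by -5.1 kcal/mol and that of the 1,3-dioxolan-2-yl member by -4.9 kcal/mol; the difference reads -5.3 kcal/mol at B3LYP-D3(BJ)/def2-SVP and -5.1 kcal/mol at B3LYP-D3(BJ)/def2-TZVP and so changes by 0.2 kcal/mol.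

For this class the count runs over 297 pairs, which draw on 203 reactions: signs aside, the median is 4.9 kcal/mol for a reaction energy's shift and 0.2 kcal/mol for a difference's change, and 0.5 kcal/mol bounds the change in eight pairs out of ten; a lower member can be named at B3LYP-D3(BJ)/def2-SVP in 148 pairs: at B3LYP-D3(BJ)/def2-TZVP the same member is lower in 136, the other in none, and the call is too close in 12; this pair was itself counted.

Looking ahead to the next pair of this class, the difference at B3LYP-D3(BJ)/def2-SVP is kept as the estimate at B3LYP-D3(BJ)/def2-TZVP, with 0.5 kcal/mol either way covering eight cases out of ten; the lower member stays the lower in 136 of 148 pairs that can be ranked; the 0.2 kcal/mol of a difference compares with 4.9 kcal/mol for a reaction energy on its own: at least double; the counts compare one setting with the other and give no verdict on either level.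

This pair's own difference changes by 0.2 kcal/mol between the two settings, within the rule's 0.5 kcal/mol; the 1,3-dioxolan-2-yl member stays the lower member, at B3LYP-D3(BJ)/def2-SVP and at B3LYP-D3(BJ)/def2-TZVP.

How often such an estimate holds was counted on some computed cases of the class; for further cases it may hold less often.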